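Take the structures as drawn first: `CC(C)C[C:4]1=[CH:5][CH:9]=[CH:3][C@H:2]1[SiH3:7]>>CC(C)C[C:4]1=[CH:2][C@H:3]([SiH3:7])[CH:9]=[CH:5]1`. In the reactant the ring has five carbons. C2 is the one saturated ring carbon, and it carries the silyl group and a hydrogen. Its two ring neighbours differ: C4 bears the isobutyl group, while C3 bears a hydrogen alone. In the product the silyl group stands on C3, and C4 still holds the isobutyl group. As drawn, from left to right, this step is a [1,5]-sigmatropic shift of a silyl group around a cyclopentadiene ring.

What has to change? Si7-C2 breaks and Si7-C3 forms. C2-C4 rises to a double bond, and C9-C5 rises to a double bond. C3-C9 drops to a single bond, and C5-C4 drops to a single bond.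

The drawing stops there, and a sceptic wants three things it cannot supply. How high does the saddle point lie above the reactant? What figure does each level of theory report for that same saddle point? And how do the two ends of the step compare?

The saddle point and the minima on both sides were optimised at B3LYP-D3(BJ)/def2-SVP, and every other level here is a single point on those geometries. The setting, unless another is named: electronic energy, B3LYP-D3(BJ)/def2-SVP, the gas phase, with a barrier measured from the reactant at its lowest located minimum.

The reference figure for the move is a barrier that comes to 14.7 kcal/mol above the reactant at its lowest located minimum, in electronic energy at B3LYP-D3(BJ)/def2-SVP in the gas phase. The first single point brings a barrier that comes to 13.2 kcal/mol above the reactant at its lowest located minimum, in electronic energy at M06-2X/6-311+G(d,p)//B3LYP-D3(BJ)/def2-SVP in the gas phase. Next stands a barrier that comes to 12.2 kcal/mol above the reactant at its lowest located minimum, in electronic energy at PBE0-D3(BJ)/def2-SVP//B3LYP-D3(BJ)/def2-SVP in the gas phase, and beside it a barrier that comes to 11.7 kcal/mol above the reactant at its lowest located minimum, in electronic energy at PBE0-D3(BJ)/def2-TZVP//B3LYP-D3(BJ)/def2-SVP in the gas phase. The last pair is a barrier that comes to 14.6 kcal/mol above the reactant at its lowest located minimum, in electronic energy at ωB97X-D/def2-SVP//B3LYP-D3(BJ)/def2-SVP in the gas phase and a barrier that comes to 15.0 kcal/mol above the reactant at its lowest located minimum, in electronic energy at ωB97X-D/6-311+G(d,p)//B3LYP-D3(BJ)/def2-SVP in the gas phase.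

Now the two ends of the step, which deserve the same scrutiny. The reference figure here is a reaction energy that comes to 0.2 kcal/mol between the reactant and the product, each at its lowest located minimum, in electronic energy at B3LYP-D3(BJ)/def2-SVP in the gas phase. The first single point brings a reaction energy that comes to 0.3 kcal/mol between the reactant and the product, each at its lowest located minimum, in electronic energy at M06-2X/6-311+G(d,p)//B3LYP-D3(BJ)/def2-SVP in the gas phase. Next stands a reaction energy that comes to 0.2 kcal/mol between the reactant and the product, each at its lowest located minimum, in electronic energy at PBE0-D3(BJ)/def2-SVP//B3LYP-D3(BJ)/def2-SVP in the gas phase, and beside it a reaction energy that comes to -0.1 kcal/mol between the reactant and the product, each at its lowest located minimum, in electronic energy at PBE0-D3(BJ)/def2-TZVP//B3LYP-D3(BJ)/def2-SVP in the gas phase. The last pair is a reaction energy that comes to 0.3 kcal/mol between the reactant and the product, each at its lowest located minimum, in electronic energy at ωB97X-D/def2-SVP//B3LYP-D3(BJ)/def2-SVP in the gas phase and a reaction energy that comes to 0.3 kcal/mol between the reactant and the product, each at its lowest located minimum, in electronic energy at ωB97X-D/6-311+G(d,p)//B3LYP-D3(BJ)/def2-SVP in the gas phase.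

One question remains: how far does each barrier stand from the figure at the level of the geometry? Going through the levels in the same order, set against B3LYP-D3(BJ)/def2-SVP, M06-2X/6-311+G(d,p)//B3LYP-D3(BJ)/def2-SVP lowers the barrier, counted from the reactant at its lowest located minimum, by 1.5 kcal/mol; both barriers are in electronic energy in the gas phase. Then, set against B3LYP-D3(BJ)/def2-SVP, PBE0-D3(BJ)/def2-SVP//B3LYP-D3(BJ)/def2-SVP lowers the barrier, counted from the reactant at its lowest located minimum, by 2.5 kcal/mol; both barriers are in electronic energy in the gas phase. For the next single point, set against B3LYP-D3(BJ)/def2-SVP, PBE0-D3(BJ)/def2-TZVP//B3LYP-D3(BJ)/def2-SVP lowers the barrier, counted from the reactant at its lowest located minimum, by 3.0 kcal/mol; both barriers are in electronic energy in the gas phase. Of the last pair, the first entry reads like this: set against B3LYP-D3(BJ)/def2-SVP, ωB97X-D/def2-SVP//B3LYP-D3(BJ)/def2-SVP moves the barrier, counted from the reactant at its lowest located minimum, by 0.1 kcal/mol: the two values count as about the same; both barriers are in electronic energy in the gas phase. Finally, set against B3LYP-D3(BJ)/def2-SVP, ωB97X-D/6-311+G(d,p)//B3LYP-D3(BJ)/def2-SVP moves the barrier, counted from the reactant at its lowest located minimum, by 0.3 kcal/mol: the two values count as about the same; both barriers are in electronic energy in the gas phase.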